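`c1c(N2CCN(c3[c:2]([NH:1][C:4]([c:5]4[cH:7]cnnc4)=[O:3])ccc(C(C)C)c3)CC2)nccn1` The walk starts at the pyrazine ring, whose carbon is bonded to a nitrogen of a piperazine ring. The far nitrogen of the piperazine sits on a benzene ring, and an isopropyl group stands on the ring carbon opposite C2. C2 lies beside the carbon that bears the piperazine, which places that ring on one flank of the amide nitrogen. N1 is bonded to C2, to H1 and to the carbonyl carbon C4. C4 bears O3 and is bonded to C5 of a pyridazine ring, whose atom C7 stands next to C5. The step is a rotation about the carbon-nitrogen bond of an N-aryl amide. The axis C4-N1 has the substituted benzene ring on its nitrogen end and the pyridazine ring on its carbon end. The neural network potential OrbMol v2 gave energies and structures. The drawing leaves several questions open. Which atom faces O3 at each end of the motion? Does the axis stretch on the way? How far does N1 leave the plane of its own substituents? Do the neighbouring bonds stay still, and what does the passage cost?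

C2 and H1 trade places: C2 is on the side of O3 in the form it leaves, H1 in the form it reaches. The torsions follow this exchange atom by atom. In the form it leaves the torsion O3-C4-N1-C2 is about 0°, at the transition state -59°, in the form it reaches about -170°. The torsion O3-C4-N1-H1 reads 62° at the saddle point, against about 175° in the form it leaves and about 20° in the form it reaches. At the saddle point C2 and H1 straddle the carbonyl plane and lean toward O3. The axis and its nitrogen come next. C4-N1 stands at 1.44 Å at the saddle, against 1.36 Å in the form it leaves and 1.37 Å in the form it reaches. In the form it leaves the sum of the three bond angles at N1 is 360°, at the saddle point about 330°, in the form it reaches 359°. On the nitrogen end, a turn about C2-N1 comes with the motion. Just one of the two ways over the top was computed. On the carbon end, a turn about C4-C5 comes with the motion. The twist about C4-C5 (zero when flat) is about 20° in the form it leaves, about 5° in the transition structure and about 40° in the form it reaches. C4-C5 is 1.51 Å in the form it leaves, 1.49 Å at the saddle point and 1.50 Å in the form it reaches.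

Values are gas-phase electronic energy, measured from the first minimum, unless said otherwise. This step carries a barrier of 15.6 kcal/mol in electronic energy. The path was traced from a single starting conformer. The step ends 5.5 kcal/mol above its start in electronic energy. The energy profile also gives 10.1 kcal/mol in electronic energy for the reverse step. In free energy at 298 K the end lies at 3.9 kcal/mol against the start. The thermal treatment yields a barrier of 15.3 kcal/mol in free energy at 298 K, low modes treated after Grimme. The potential was fitted to ωB97M-V in def2-TZVPD.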